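Does `N#CC[N:8]=[N+:2]=[N-:7].C[C:9]1=[CH:4]C1>>C[C@:9]12C[C@H:4]1[N:7]=[N:2][N:8]2CC#N` only make N8-C9 and N7-C4, or does it break bonds as well?

As drawn, from left to right, this step is a 1,3-dipolar cycloaddition of an azide to an alkene.

Two bonds form, N8-C9 and N7-C4. No atom leaves its partner. N8-N2 drops to a single bond, and C9-C4 drops to a single bond.

On the left stand two molecules. The azide is a chain of three nitrogens. N8 carries a methylene group, and that methylene carries the cyano group. N2, in the middle of the chain, has a formal positive charge, and N7, at its end, a formal negative charge. The alkene is a cyclopropene: C9 and C4 are its doubly bonded carbons, and an unlabelled methylene carbon closes the three-membered ring. C9 carries a methyl group and C4 a hydrogen.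

On the right stands one molecule with no formal charges. N8, N2, N7, C4 and C9 make a ring of five atoms, and the three-membered ring shares the C9-C4 edge with it. C9 bears no hydrogen, and C4 bears one. The drawing fixes the configuration at both C9 and C4.

Each reaction energy is taken between the separate, relaxed molecules of the two sides; both levels are run on one set of geometries, from B3LYP-D3(BJ)/def2-SVP; all energies are electronic energies in the gas phase.

This step's reaction energy is -54.7 kcal/mol at B3LYP-D3(BJ)/def2-SVP and -57.3 kcal/mol at ωB97M-V/def2-TZVP: the reaction energy shifts by -2.6 kcal/mol.

In this class, with 636 steps counted, the shift has its median at -2.8 kcal/mol; -3.9 kcal/mol to -1.6 kcal/mol holds eight of ten; this step, one of those counted, lies inside that span.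

With a further step of this class in hand, the class's rule gives its reaction energy at ωB97M-V/def2-TZVP as the one at B3LYP-D3(BJ)/def2-SVP less 2.8 kcal/mol, give or take 1.2 kcal/mol (how far the span above reaches from its median); the margin is on the shift between the two levels alone, not on how accurate either level is.

Applied to this step, the rule turns -54.7 kcal/mol into -57.5 kcal/mol (less 2.8 kcal/mol); the value computed at ωB97M-V/def2-TZVP is -57.3 kcal/mol, 0.2 kcal/mol away, inside the margin.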